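The bonds that have to be made and broken can be read from the labelled reaction `C[c:8]1[cH:2][cH:6]c(=O)o[cH:5]1.CS[C:4]#[C:1]C>>CS[C:4]1=[C:1](C)[C@H:5]2OC(=O)[C@@H:6]1[CH:2]=[C:8]2C`. The step drawn here, read from left to right, is a Diels-Alder reaction of a 2-pyrone with an alkyne. On the left stand the pyrone `C[c:8]1[cH:2][cH:6]c(=O)o[cH:5]1` and the alkyne `CS[C:4]#[C:1]C`, and on the right stands the bridged lactone `CS[C:4]1=[C:1](C)[C@H:5]2OC(=O)[C@@H:6]1[CH:2]=[C:8]2C`. Two bonds form, C6-C4 and C5-C1, and each joins a carbon of the pyrone to a carbon of the alkyne. No bond breaks outright in this step. Four bonds change order as drawn. C2-C8, a single bond in the pyrone, rises to a double bond. C6-C2 drops to a single bond, and C8-C5 drops to a single bond as well. C4-C1 goes from a triple bond to a double bond. The pyrone is a six-membered ring of five carbons and one oxygen, and its carbonyl carbon is bonded to the ring oxygen. The four reacting ring carbons run in the sequence C6, C2, C8, C5, with C6 and C5 at the two ends. C6 carries a hydrogen and is attached to the carbonyl carbon. C5 carries a hydrogen and is attached to the ring oxygen. C2 carries a hydrogen, and C8 carries a methyl group, which stands one atom away from C5. In the alkyne, C4 carries a methylthio group, attached through sulfur, and C1 carries a methyl group. The new bonds pair these atoms in one definite way: C6, beside the carbonyl carbon, is joined to the sulfur-bearing C4, and C5, beside the ring oxygen, is joined to the methyl-bearing C1. In the product, a six-membered carbocycle runs through C6, C4, C1, C5, C8 and C2, and it holds two double bonds, C4-C1 and C2-C8. The ring oxygen and the carbonyl carbon remain linked to each other and now form a two-atom lactone bridge between C5 and C6. C5 and C6 each keep their hydrogen and are drawn as stereocentres. The methylthio group and both methyl groups stay on their carbons, and no bond inside them changes. At B3LYP-D3(BJ)/def2-SVP in the gas phase: electronic energies, counted from the complex of the two partners; a bond's progress is the share made of its change in Wiberg bond order between the path's two ends. 28.1 kcal/mol is the barrier, -29.5 kcal/mol the reaction energy. At the saddle point C6-C4 measures 2.44 Å (bond order 0.25) and C5-C1 measures 2.11 Å (bond order 0.39). 33%: so far, on the mean, the two forming bonds have come at the saddle point; over 234 steps of the class, computed alike, the median is 33%, and the middle eight tenths run from 31% to 35%: this step lies inside that span. Up to a reaction energy of -32.0 kcal/mol, their median, these steps make up the more downhill half, with saddle points at a median of 32%; the other half at 34%: in this class the bonds have come less far at the saddle points of the more downhill steps; this step is of the less downhill half. Beside two other classes computed alike, from the most downhill on, each with its median reaction energy and the median of how far the bonds have come at its saddle points: a 1,3-dipolar cycloaddition of a nitrile oxide to an alkene, 1,479 steps: -34.6 kcal/mol, 26%; this step's class, 234 steps: -32.0 kcal/mol, 33%; a retro-hetero-Diels-Alder loss of sulfur dioxide from a sultine to a diene, 134 steps: +6.8 kcal/mol, 55%. On a next step of this step's class allow for 2 points to either side of the class's median: eight of ten or more of its steps lie within that; less far the more downhill that next step is. At the more reliable ωB97M-V/def2-TZVP the median reaction energy for the 1,3-dipolar cycloaddition of a nitrile oxide to an alkene would be about -45 kcal/mol in place of -34.6 kcal/mol.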